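The question: what barrier does the step `C1CC12[CH:4]=[CH:2][CH:6]=[CH:5]2.FC(F)C[CH:3]=[O:9]>>FC(F)C[C@@H:3]1[C@H:4]2C3(CC3)[C@H:5]([CH:6]=[CH:2]2)[O:9]1` have, and how far does that number differ from one level of theory to another?

C4 and C5, the two ends of the diene, each sit next to the spiro carbon that carries the cyclopropane ring, and C2 and C6 are the two inner carbons of the diene. C3 is the aldehyde carbon, with a hydrogen and a methylene group on it that leads on to the difluoromethyl end, and O9 is its oxygen. Two bonds form, C4-C3 and C5-O9. C3-O9 drops to a single bond, C4-C2 and C6-C5 drop to single bonds, and C2-C6 rises to a double bond. The step drawn here, read from left to right, is a hetero-Diels-Alder reaction of a diene with a heterodienophile.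

The saddle point and the minima on both sides were optimised at B3LYP-D3(BJ)/def2-SVP, and every other level named here is a single point on those geometries. At the saddle point the reacting atoms form a ring of six atoms, and the transition state is endo. How high is the barrier, and what is the reaction energy? What does the dispersion term contribute? What do a second basis set and other levels give?

What follows is electronic energy at B3LYP-D3(BJ)/def2-SVP in the gas phase, with each barrier counted from the separated molecules, wherever nothing else is named. For this step the calculation arrives at a barrier of 16.9 kcal/mol above the separated molecules, in electronic energy at B3LYP-D3(BJ)/def2-SVP in the gas phase. Beside it stands a -8.1 kcal/mol reaction energy between the separate, relaxed molecules of the two sides, in electronic energy at B3LYP-D3(BJ)/def2-SVP in the gas phase.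

Now the dispersion term comes out of the energy: the geometries stay, and the level is B3LYP/def2-SVP. The step then has a barrier of 24.3 kcal/mol above the separated molecules, in electronic energy at B3LYP/def2-SVP//B3LYP-D3(BJ)/def2-SVP in the gas phase. For the reaction as a whole there is a -0.8 kcal/mol reaction energy between the separate, relaxed molecules of the two sides, in electronic energy at B3LYP/def2-SVP//B3LYP-D3(BJ)/def2-SVP in the gas phase. At B3LYP-D3(BJ)/def2-SVP, in electronic energy, the D3(BJ) dispersion term lowers the barrier, counted from the separated molecules, by 7.4 kcal/mol.

The next question is the basis set, with B3LYP-D3(BJ)/6-31G(d) in place of the geometry's own level. Here the step has a barrier of 15.8 kcal/mol above the separated molecules, in electronic energy at B3LYP-D3(BJ)/6-31G(d)//B3LYP-D3(BJ)/def2-SVP in the gas phase. Beside it stands a -8.3 kcal/mol reaction energy between the separate, relaxed molecules of the two sides, in electronic energy at B3LYP-D3(BJ)/6-31G(d)//B3LYP-D3(BJ)/def2-SVP in the gas phase.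

Taking the dispersion term out on that basis set leaves B3LYP/6-31G(d). This step then comes to a barrier of 23.3 kcal/mol above the separated molecules, in electronic energy at B3LYP/6-31G(d)//B3LYP-D3(BJ)/def2-SVP in the gas phase. For the reaction as a whole there is a -1.1 kcal/mol reaction energy between the separate, relaxed molecules of the two sides, in electronic energy at B3LYP/6-31G(d)//B3LYP-D3(BJ)/def2-SVP in the gas phase. In electronic energy in the gas phase, the change from B3LYP-D3(BJ)/def2-SVP to B3LYP/6-31G(d)//B3LYP-D3(BJ)/def2-SVP raises the barrier, counted from the separated molecules, by 6.4 kcal/mol.

Two further levels remain, PBE0-D3(BJ)/def2-SVP and ωB97M-V/def2-TZVP. The first of them gives a barrier of 13.8 kcal/mol above the separated molecules, in electronic energy at PBE0-D3(BJ)/def2-SVP//B3LYP-D3(BJ)/def2-SVP in the gas phase. For the reaction as a whole it gives a -16.7 kcal/mol reaction energy between the separate, relaxed molecules of the two sides, in electronic energy at PBE0-D3(BJ)/def2-SVP//B3LYP-D3(BJ)/def2-SVP in the gas phase. In electronic energy in the gas phase, the change from B3LYP-D3(BJ)/def2-SVP to PBE0-D3(BJ)/def2-SVP//B3LYP-D3(BJ)/def2-SVP lowers the barrier, counted from the separated molecules, by 3.1 kcal/mol. The second gives a barrier of 19.8 kcal/mol above the separated molecules, in electronic energy at ωB97M-V/def2-TZVP//B3LYP-D3(BJ)/def2-SVP in the gas phase. For the reaction as a whole it gives a -10.6 kcal/mol reaction energy between the separate, relaxed molecules of the two sides, in electronic energy at ωB97M-V/def2-TZVP//B3LYP-D3(BJ)/def2-SVP in the gas phase. In electronic energy in the gas phase, the change from B3LYP-D3(BJ)/def2-SVP to ωB97M-V/def2-TZVP//B3LYP-D3(BJ)/def2-SVP raises the barrier, counted from the separated molecules, by 2.9 kcal/mol.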